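As drawn, the reaction `C/[CH:4]=[N:5]/C[C:2](N)=[O:8]>>C[C@@H:4]1[O:8][C@@:2]2(N)C[N:5]21` starts from one open-chain molecule in which a methyl group and a hydrogen sit on the imine carbon C4, and a methylene group joins the imine nitrogen N5 to the amide carbon C2. The steps of one class all share one pattern of changing bonds between the same elements; in this step a carbon-nitrogen bond forms, a carbon-oxygen bond forms, a carbon-nitrogen double bond becomes a single bond and a carbon-oxygen double bond becomes a single bond; the members are steps that start from one molecule, taken from two public data sets and computed anew. In the steps of one class the same bonds change and the same ones share an atom; the members have at most 8 non-hydrogen atoms. In the reactant, C2 carries an amino group and the doubly bonded oxygen O8 beside the methylene group, making it the carbonyl carbon of a primary amide, and N5 carries no hydrogen. One carbon atom separates N5 from C2. In the step, the bonds C2-N5 and C4-O8 form, while C2-O8 drops to a single bond and C4-N5 drops to a single bond. At the saddle point the reacting atoms C2, N5, C4 and O8 form a ring of four atoms. The product is bicyclic: the new C2-N5 bond closes a three-membered ring with the methylene carbon and is shared with a four-membered ring of C2, O8, C4 and N5. C2 now bears O8, N5, the amino group and the methylene carbon, and C4 bears O8, N5, the methyl group and a hydrogen. The geometries come from B3LYP-D3(BJ)/def2-SVP; the barriers, electronic energies in the gas phase, count from the minimum at the reactant end of the path. From B3LYP/def2-SVP to B3LYP-D3(BJ)/def2-SVP this step's barrier goes from 55.2 kcal/mol to 55.0 kcal/mol: by -0.2 kcal/mol. That move has a median of -0.1 kcal/mol in its class (36 steps computed alike) and runs from -0.9 kcal/mol to +0.3 kcal/mol in eight of ten: this step lies inside that span. A small median move, -0.1 kcal/mol: the allowance is what to mind; the barrier at B3LYP-D3(BJ)/def2-SVP of a next step computed alike is estimated by its barrier at B3LYP/def2-SVP with the class's median added, give or take 0.8 kcal/mol: in the class itself that held for eight of ten or more of the steps. This step itself: 55.2 kcal/mol at B3LYP/def2-SVP against 55.0 kcal/mol at B3LYP-D3(BJ)/def2-SVP, 0.2 kcal/mol apart; with the median added 55.1 kcal/mol, 0.1 kcal/mol apart: within the allowance. The 36 steps counted include this step.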